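`C[CH:7]=[N+:8]=[N-:1].CC(=O)[C:9]1=[CH:5]C(=O)C=CC1=O`

Which bonds are new and which are changed when the two molecules on the left of this reaction combine? As drawn, C7 of the diazo compound carries a methyl group and one hydrogen, C9 of the quinone carries an acetyl group and a ring carbonyl group, and its neighbour C5 carries one hydrogen and the other ring carbonyl group: `C[CH:7]=[N+:8]=[N-:1].CC(=O)[C:9]1=[CH:5]C(=O)C=CC1=O>>CC(=O)[C@:9]12C(=O)C=CC(=O)[C@H:5]1[N:1]=[N:8][C@H:7]2C`. The step drawn here, read from left to right, is a 1,3-dipolar cycloaddition of a diazo compound to an alkene.

The left side holds two molecules. Diazoethane is a chain of C7, N8 and N1, with a double bond from C7 to N8 and another from N8 to N1; N8 has a positive formal charge and N1 a negative one. The quinone is a six-membered ring with two carbonyl groups and two carbon-carbon double bonds, and C9-C5 is the double bond that reacts. The right side holds one molecule, in which a five-membered ring of C5, N1, N8, C7 and C9 is fused to the six-membered ring at C9-C5.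

Two bonds form: C7-C9 is a new bond, and N1-C5 is a new bond. C7-N8 drops to a single bond, and C9-C5 drops to a single bond. Neither N8 nor N1 carries a formal charge in the product. C9 now has four carbon neighbours and no hydrogen: the acetyl carbon, the ring carbonyl carbon, C5 and C7. C5 is bonded to N1, C9, a ring carbonyl carbon and its hydrogen, and C7 to N8, C9, the methyl carbon and its hydrogen. C9, C5 and C7 are drawn as stereocentres in the product.

The comparison is of electronic energies in the gas phase; both levels are run on one set of geometries, from B3LYP-D3(BJ)/def2-SVP; reaction energies are differences between the separate, relaxed molecules of the two sides. From B3LYP-D3(BJ)/def2-SVP to ωB97M-V/def2-TZVP this step's reaction energy goes from -27.1 kcal/mol to -34.7 kcal/mol, a shift of -7.6 kcal/mol. Within the class, over 719 counted steps, the shift has its median at -5.9 kcal/mol; -7.4 kcal/mol to -4.4 kcal/mol holds eight of ten; this step, one of those counted, lies under that span. For a further step in this class, take 5.9 kcal/mol off the value at B3LYP-D3(BJ)/def2-SVP, and the result estimates that step's reaction energy at ωB97M-V/def2-TZVP; 1.5 kcal/mol is the margin, that span's farthest reach from its median; it is the shift's spread that the margin measures: how near either level comes to the true value is another matter. For this step the rule yields -27.1 kcal/mol less 5.9 kcal/mol, that is -33.0 kcal/mol, where ωB97M-V/def2-TZVP gives -34.7 kcal/mol, 1.7 kcal/mol away, outside the margin.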